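`CC(=O)O[C:3]1=[C:1](C(C)(C)C)[O:4][C:9](=[O:8])[C:2]1=O`

What sits on the atoms that react? The drawn ring holds five atoms: C1, C3, C2, C9 and O4. C9 is a ring carbonyl carbon with a double bond to O8, and it stands between the ring oxygen O4 and C2, which is a carbonyl carbon as well. C3 next to C2 carries the acetoxy group, and C1 next to O4 carries the tert-butyl group.

The step as drawn runs `CC(=O)O[C:3]1=[C:1](C(C)(C)C)[O:4][C:9](=[O:8])[C:2]1=O>>CC(=O)O[C:3]([C:1](C(C)(C)C)=[O:4])=[C:2]=O.[C-:9]#[O+:8]`.

As drawn, from left to right, this step is a loss of carbon monoxide from a furan-2,3-dione to an alpha-oxoketene.

What must change for that? Two bonds break, O4-C9 and C9-C2, and C9 leaves with O8 as carbon monoxide. In the same step C2-C3 rises to a double bond, C3-C1 drops to a single bond, O4-C1 rises to a double bond and C9-O8 rises to a triple bond. The saddle point and the minima on both sides were optimised at B3LYP-D3(BJ)/def2-SVP, and every other level here is a single point on those geometries.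

Two things remain open. How high is the barrier, and how far does its number differ from level to level? Any answer has to name its terms: unless something else is named, an energy here is an electronic energy at B3LYP-D3(BJ)/def2-SVP in the gas phase, and a barrier is counted from the reactant at its lowest located minimum.

For the level of the optimisation, the calculation finds a barrier in electronic energy above the reactant at its lowest located minimum at B3LYP-D3(BJ)/def2-SVP in the gas phase that comes to 34.0 kcal/mol. What if the functional is kept and the basis set is changed? That single point brings a barrier in electronic energy above the reactant at its lowest located minimum at B3LYP-D3(BJ)/def2-TZVP//B3LYP-D3(BJ)/def2-SVP in the gas phase that comes to 30.8 kcal/mol. And if the basis set is kept and the functional is changed? This single point brings a barrier in electronic energy above the reactant at its lowest located minimum at PBE0-D3(BJ)/def2-SVP//B3LYP-D3(BJ)/def2-SVP in the gas phase that comes to 41.9 kcal/mol.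

Now the two sides of the step, reactant against the separated products. The optimised structures yield a reaction energy of 23.9 kcal/mol in electronic energy between the separate, relaxed molecules of the two sides at B3LYP-D3(BJ)/def2-SVP in the gas phase. With the basis set changed, the figure is a reaction energy of 19.2 kcal/mol in electronic energy between the separate, relaxed molecules of the two sides at B3LYP-D3(BJ)/def2-TZVP//B3LYP-D3(BJ)/def2-SVP in the gas phase. With the functional changed, it is a reaction energy of 31.6 kcal/mol in electronic energy between the separate, relaxed molecules of the two sides at PBE0-D3(BJ)/def2-SVP//B3LYP-D3(BJ)/def2-SVP in the gas phase.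

What separates each barrier from the one at the level of the optimisation? For the changed basis set, set against B3LYP-D3(BJ)/def2-SVP, B3LYP-D3(BJ)/def2-TZVP//B3LYP-D3(BJ)/def2-SVP lowers the barrier, counted from the reactant at its lowest located minimum, by 3.2 kcal/mol, both in electronic energy in the gas phase. For the changed functional, set against B3LYP-D3(BJ)/def2-SVP, PBE0-D3(BJ)/def2-SVP//B3LYP-D3(BJ)/def2-SVP raises the barrier, counted from the reactant at its lowest located minimum, by 7.9 kcal/mol, both in electronic energy in the gas phase.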